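Groups at the reacting atoms, read from the reaction as drawn: `C/[N+:7]([O-:1])=[CH:2]/C#N.CN(C)[C:5]#[N:3]>>CN(C)[C:5]1=[N:3][C@@H:2](C#N)[N:7](C)[O:1]1`. The step drawn here, read from left to right, is a 1,3-dipolar cycloaddition of a nitrone to a nitrile.

Note to self, nitrone: C2 carries one hydrogen and a cyano group and is double-bonded to N7. N7 carries a methyl group and O1, with a formal plus charge on N7 and a formal minus charge on O1. The three-atom unit that reacts is O1, N7 and C2, and its two ends are O1 and C2. The nitrone also has a triple bond of its own, in the cyano group on C2. Don't confuse it with the reacting one: that cyano group stands unchanged in the product, still on C2.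

Nitrile partner: a dimethylamino group sits directly on C5, and C5 is triple-bonded to N3, which carries no other group. The reacting triple bond is this one, N3-C5.

Two bonds form. C2-N3 joins the carbon end of the nitrone to the nitrile nitrogen, and O1-C5 joins the oxygen end to the nitrile carbon. So each new bond has one end at a substituted carbon: C2 with its cyano group in C2-N3, and C5 with its dimethylamino group in O1-C5. C2-N7 drops to a single bond, and N3-C5 drops to a double bond. No bond breaks outright, and every atom of both molecules ends up in the one product.

New in the product is a ring through O1, C5, N3, C2 and N7. The formal charges are gone, and C2 is now a stereocentre bearing hydrogen, the cyano group, N3 and N7.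

Counted from the separated molecules; in this class two molecules meet at the saddle point; all at B3LYP-D3(BJ)/def2-SVP in the gas phase, the geometries and harmonic frequencies too. Vibrations keep half a quantum each even at absolute zero: the zero-point energy; its change on the way to the saddle point goes into the barrier. 10.1 kcal/mol in electronic energy, 11.4 kcal/mol with zero-point energy: a correction of +1.3 kcal/mol. Four in five of 49 counted reactions of the class show a correction from +1.1 kcal/mol to +1.7 kcal/mol, median +1.5 kcal/mol. For a further reaction of the class: its electronic barrier plus 1.5 kcal/mol, margin 0.4 kcal/mol: enough in at least four of five counted reactions. 10.1 kcal/mol plus 1.5 kcal/mol makes 11.6 kcal/mol; computed: 11.4 kcal/mol; the gap, 0.2 kcal/mol, lies inside the margin.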